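In `c1ccc([C:5]2=[CH:3][C:4](=[O:8])[C:9](=[O:1])[O:2]2)c(C2OCCO2)c1>>c1ccc([C:5]([CH:3]=[C:4]=[O:8])=[O:2])c(C2OCCO2)c1.[C-:9]#[O+:1]`, the bonds to be broken are O2-C9 and C9-C4, and no bond has to be made between atoms not already joined. As drawn, from left to right, this step is a loss of carbon monoxide from a furan-2,3-dione to an alpha-oxoketene. The reactant `[O:8]=[C:4]1[CH:3]=[C:5](c2ccccc2C2OCCO2)[O:2][C:9]1=[O:1]` holds a five-membered ring of C5, C3, C4, C9 and O2. C5 is joined to C3 by a double bond and to the ring oxygen O2 by a single bond. C3 bears one hydrogen, and C4 bears O8 as a ketone carbonyl group. C9 bears O1 as a carbonyl group and is bonded to O2, which makes C9 the carbonyl carbon of a cyclic ester. C4 and C9 are two adjacent carbonyl carbons. C5 also bears a benzene ring. On the ring carbon next to the one bonded to C5, this benzene ring carries a cyclic acetal: a five-membered ring of three carbons and two oxygens, attached through the carbon that lies between the two oxygens. Benzene ring and acetal are drawn unchanged on both sides of the arrow. The two breaking bonds take C9 and O1 out of the ring as the separate molecule `[C-:9]#[O+:1]`, in which C9-O1 rises to a triple bond, with a formal negative charge on C9 and a formal positive charge on O1. What remains is the open chain `[O:8]=[C:4]=[CH:3][C:5](=[O:2])c1ccccc1C1OCCO1`. In it, O2-C5 rises to a double bond, and C5, still bearing the benzene ring, is a ketone carbon. C3-C5 drops to a single bond, and C4-C3 rises to a double bond. C3 keeps its hydrogen, and C4, double-bonded to both C3 and O8, is the ketene carbon. Both barriers are electronic energies in the gas phase, counted from the reactant at its lowest located minimum, on geometries from B3LYP-D3(BJ)/def2-SVP. -3.7 kcal/mol: by so much this step's barrier moves from B3LYP-D3(BJ)/def2-SVP, 29.9 kcal/mol, to B3LYP-D3(BJ)/def2-TZVP, 26.2 kcal/mol. Its class, 219 steps computed alike, has a median of -3.4 kcal/mol for that change, with eight of ten from -4.3 kcal/mol to -2.9 kcal/mol: this step lies inside that span. A next step of this class computed alike: its barrier at B3LYP-D3(BJ)/def2-SVP plus the class's median, give or take 0.9 kcal/mol, is what to expect at B3LYP-D3(BJ)/def2-TZVP: it held in eight of ten or more of these steps. Held against this step: the sum, 26.5 kcal/mol, lies 0.3 kcal/mol from the barrier at B3LYP-D3(BJ)/def2-TZVP, 26.2 kcal/mol: inside the allowance.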